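`c1(cc(NC([N:5]2[C@H:7]([CH2:2][N:4]([CH2:9][CH2:1]2)[C:3](=[O:8])OC(C)(C)C)[CH3:6])=S)cc(c1)C(F)(F)F)C(F)(F)F`

Every bond and the configuration at C7 stay the same on both sides of this step, and start and end carry one drawing. `c1(cc(NC([N:5]2[C@H:7]([CH2:2][N:4]([CH2:9][CH2:1]2)[C:3](=[O:8])OC(C)(C)C)[CH3:6])=S)cc(c1)C(F)(F)F)C(F)(F)F` The ring runs N4, C2, C7, N5, C1, C9 and back to N4, with its nitrogens facing each other across it. N4 carries a tert-butoxycarbonyl group through C3, and O8 is the carbonyl oxygen on C3. N5 carries a thiocarbonyl carbon, which bears an amino link to a phenyl ring with a pair of trifluoromethyl groups. Methyl C6 hangs from C7, the ring carbon bonded to N5. The moving atoms are C7-C2-N4-C9-C1-N5. What happens here is a piperazine ring passing out of its chair. The carbamate on N4 and the thiocarbonyl group on N5 stay attached throughout. A neural network potential named OrbMol v2 supplied both geometries and energies.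

The forecaster, given the drawing and the motion alone, began with the ring nitrogens: N4 was judged nearly flat through its link to the carbamate carbonyl at C3, and N5 likewise through the thiocarbonyl, which left the ring with fewer strongly puckered corners than a saturated carbocycle and made torsions around those atoms cheap to distort. The chair was therefore expected to be somewhat easier to leave than in cyclohexane, with the twist form lying a little nearer to it. The axial methyl C6 was taken as the key substituent, held axial to avoid meeting the thiocarbonyl group in the plane of N5, and the ring was expected to twist in a way that kept C6 roughly perpendicular to that plane. Its cross-ring contacts looked mild, with only an axial hydrogen opposite it on C1, and relaxing them was counted as a small compensation in the twist form. The cost of the climb was placed in eclipsing along C7-C2 and C1-C9, both saturated bonds, in a half-chair-like region, with the methyl adding a little at C7. The conjugation at the nitrogens was assumed to persist with only slight pyramidalization, while the tert-butyl and aryl groups simply swung along. The forecaster therefore committed to a barrier a little under the carbocyclic value and an end state clearly uphill from the start.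

In the chair, C6 on C7 is axial. The path starts from this chair, which need not be the lower one. The ring sets out as a chair and ends as a boat-like form. The total pucker of the ring moves from 0.54 Å through 0.52 Å at the top to 0.72 Å. At the top the twist about N4-C3 (zero when flat) comes to about 0°. The scale is gas-phase electronic energy, from the starting minimum. The step crosses an 8.1 kcal/mol barrier. The barrier is that of a single initial conformer. The step ends 3.6 kcal/mol above its start, which leaves 4.5 kcal/mol for the reverse step. The potential aims to copy ωB97M-V/def2-TZVPD. On the barrier the forecaster gave 9.5 kcal/mol, which is 1.4 kcal/mol too high. The guess of 4.2 kcal/mol for the end minus the start came out 0.6 kcal/mol too high. This is the first leg of a ring inversion; the way on to the other chair was not computed.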